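The forecaster could see the structures, the bonds that change, the level and the medium. It could see no number of the calculation. I start from the same place. The step as drawn: `C[C:6](=[NH:4])[O:7][CH2:5]/[CH:9]=[CH:1]/c1ccc(F)cc1>>C[C:6]([NH:4][C@H:1](c1ccc(F)cc1)[CH:9]=[CH2:5])=[O:7]`. The step drawn here, read from left to right, is a [3,3]-sigmatropic rearrangement of an allylic imidate to an amide (the Overman type).

What can I read off the drawing? N4 is doubly bonded to C6. C6 carries a methyl group and O7. O7 links C6 to C5. C5 is joined to C9, and C9 is doubly bonded to C1. C1 carries the para-fluorophenyl ring. So N4-C1 forms and O7-C5 breaks. C6-O7 rises to a double bond and N4-C6 drops to a single bond. C5-C9 rises to a double bond and C9-C1 drops to a single bond.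

Now I follow the forecaster. It reasoned that going from an imidate to an amide would be strongly downhill. It reasoned that such a step should have a transition state resembling the reactant. The forecaster thought that the aryl ring on C1 would stabilize partial positive charge at that carbon. It concluded that N4-C1 would stay long at the saddle point. It pictured O7-C5 as stretched there. It assumed that the rearrangement would need heating and an organized six-membered arrangement. It guessed a figure for the barrier from that. It judged the transition state to be early.

I leave the forecast here and turn to the calculation. I commit to one convention: energies are given in electronic energy at ωB97M-V/def2-TZVP//B3LYP-D3(BJ)/def2-SVP in the gas phase and a barrier is counted from the minimum at the reactant end of the path, unless something else is named. I take the ends of the path before the saddle point. The step carries a -11.7 kcal/mol reaction energy in electronic energy between the minima at the two ends of the path at ωB97M-V/def2-TZVP//B3LYP-D3(BJ)/def2-SVP in the gas phase.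

Next I want the height of the saddle point. The calculation gives a barrier that comes to 41.2 kcal/mol in electronic energy above the minimum at the reactant end of the path at ωB97M-V/def2-TZVP//B3LYP-D3(BJ)/def2-SVP in the gas phase. The blind forecast of 28.0 kcal/mol for the barrier in electronic energy above the minimum at the reactant end of the path at ωB97M-V/def2-TZVP//B3LYP-D3(BJ)/def2-SVP in the gas phase lies 13.2 kcal/mol under the calculated value.

I move to the geometry. The optimised structure has a single imaginary frequency of 437i cm-1. The path runs in one stage. The six reacting atoms form a chair there.

I check the new bond. The product holds N4-C1 at 1.46 Å at the product end of the path. At the saddle point I find N4-C1 at 2.17 Å at the transition state. The forecast of 2.30 Å for N4-C1 is 0.13 Å longer than the calculated value and counts as a hit.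

Now the bond that goes. The reactant holds O7-C5 at 1.44 Å at the reactant end of the path. The saddle point has O7-C5 at 2.00 Å at the transition state. The forecast of 1.95 Å for O7-C5 is 0.05 Å shorter than the calculated value and counts as a hit.

I turn to bond orders. Bond orders are Wiberg bond orders in the IAO basis and charges are IAO charges, at B3LYP-D3(BJ)/def2-SVP. The two bonds in question show a bond order of 0.32 for N4-C1 at the transition state and a bond order of 0.36 for O7-C5. The other ring bonds carry a bond order of 1.38 for C6-O7 and a bond order of 1.47 for C5-C9. Beside them stand a bond order of 1.51 for N4-C6 and a bond order of 1.41 for C9-C1.

I look at the motion across the saddle point. N4-C1 makes up 44% of the stretching of the two forming and breaking bonds in the imaginary mode, and O7-C5 makes up 56% of the stretching of the two forming and breaking bonds in the imaginary mode.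

Then the progress of each bond. N4-C1 has made 33% of its change in bond order at the transition state, and O7-C5 has made 61% of its change in bond order. The two forming and breaking bonds have made 47% of their change in bond order on average.

Last, the look of the transition state. The blind forecast that the transition state would be early does not hold: the saddle point is central.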